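Two methyl groups sit on the boron atom and a para-nitrophenyl ring sits on the carbonyl carbon in the step drawn as `C[B:9](C)[CH2:5][C:7](c1ccc([N+](=O)[O-])cc1)=[O:8]>>C[B:9](C)[O:8][C:7](c1ccc([N+](=O)[O-])cc1)=[CH2:5]`.

The step drawn here, read from left to right, is a 1,3-shift of boron from carbon to oxygen in an alpha-boryl ketone.

What is the molecule on the left? It is a ketone whose carbonyl carbon C7 holds the oxygen O8 by a double bond. The other neighbour of C7, beside the ring, is the methylene carbon C5. This carbon carries two hydrogens and the boron atom B9. All three bonds of B9 on this side go to carbon, and O8 has no bond to boron.

What is the molecule on the right? It is a boron enolate, an alkene with a methylene end. C5 keeps its two hydrogens and is now joined to C7 by a double bond. C7 holds O8 by a single bond, and O8 links C7 to B9. The three bonds of B9 on this side go to two carbons and one oxygen.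

Which bonds are new, and which are gone? B9-O8 forms and B9-C5 breaks, as boron passes from C5 to O8. C5-C7 rises to a double bond, and C7-O8 drops to a single bond.

How do the two sides relate as formulas? They are isomers, with the same atoms on each side. Each is neutral overall, the formal charges of the nitro group cancelling.

The comparison is of electronic energies in the gas phase; a reaction energy is the difference between the reactant and the product, each at its lowest located minimum; one set of geometries, optimised at B3LYP-D3(BJ)/def2-SVP, serves both levels.

This step's reaction energy is -19.4 kcal/mol at M06-2X/def2-TZVP and -16.6 kcal/mol at ωB97M-V/def2-TZVP; that is a shift of +2.8 kcal/mol.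

In this class, with 68 steps counted, the shift has a median of +2.8 kcal/mol, eight of ten from +2.5 kcal/mol to +3.6 kcal/mol; this step, one of those counted, lies inside that span.

As to a further step of the class, add 2.8 kcal/mol to the value at M06-2X/def2-TZVP, and the result estimates its reaction energy at ωB97M-V/def2-TZVP, with a margin of 0.8 kcal/mol, as far as that span reaches from the median; the margin is on the shift between the two levels alone, not on how accurate either level is.

Worked on this step, -19.4 kcal/mol plus 2.8 kcal/mol makes -16.6 kcal/mol: the value at ωB97M-V/def2-TZVP, to the tenth.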